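`O[C@@H]1C[C@@H:9]1[OH:1]`

Look at the drawing before you do anything else. You have a three-membered carbon ring. C9 carries a hydroxyl group, O1 with H1 on it, and it carries one hydrogen, H9. One ring neighbour of C9 is a methylene group. The other ring neighbour carries a second hydroxyl group and a hydrogen of its own, and none of the bonds that change touches them. Here is the reaction as drawn: `O[C@@H]1C[C@@H:9]1[OH:1]>>[H][H].O[C@@H]1C[C:9]1=[O:1]`.

What has to happen? Read it off the two sides. H1-H9 forms, so a hydrogen molecule leaves. C9-H9 breaks, O1-H1 breaks, and O1-C9 rises to a double bond, which puts a carbonyl group on the ring. The three-membered ring stands on both sides of the arrow. At the transition state, the reacting atoms form a ring of four atoms.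

Before any calculation, what would you expect? Let us follow a forecaster through it. The forecaster reasoned that no intermediate would be possible here, and it expected a single transition state with the whole change in one stage. The forecaster argued that a carbonyl carbon in a three-membered ring would be forced away from the angle a planar carbonyl wants. The reaction should therefore be strongly uphill, and the transition state should resemble that product and lie late on the path. The forecaster pictured H9 leaving carbon like a hydride and H1 leaving oxygen like a proton. It expected C9-H9 to weaken before H1-H9 forms, with the proton dropping onto the departing hydride at the last. It argued that the more polar O1-H1 could stay intact for longer. The forecaster thought the barrier would carry two costs, the cramped four-centre arrangement and the ring of the product.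

That leaves you four things to look into: the height of the barrier, the place of the transition state, the sequence of the bonds and the number of stages. Let us walk the path from the reactant end.

Start with the conventions: the level is B3LYP-D3(BJ)/def2-SVP in the gas phase and the energies are given in electronic energy, unless something else is named; a barrier is counted from the minimum at the reactant end of the path. One more: by bond order is meant the Wiberg bond order in the IAO basis, by charge the IAO charge.

What is there to look at in the molecule on the way? Three bonds carry the story: the new contact H1-H9 and the two old bonds C9-H9 and O1-H1. Read each by its length and its bond order. Take a point on the climb. 25% into the stretch of the path in which the bonds change, the electronic energy at B3LYP-D3(BJ)/def2-SVP in the gas phase stands at 78.9 kcal/mol above the minimum at the reactant end of the path; H1-H9 is 1.18 Å long (bond order 0.08), C9-H9 is 1.28 Å long (0.70), O1-H1 is 1.24 Å long (0.47).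

Where does the transition state lie? The transition state comes at 44% of the stretch of the path in which the bonds change. Lay the ruler on the same three bonds there. 44% into the stretch of the path in which the bonds change, the electronic energy at B3LYP-D3(BJ)/def2-SVP in the gas phase stands at 93.8 kcal/mol above the minimum at the reactant end of the path; H1-H9 is 0.97 Å long (bond order 0.29), C9-H9 is 1.42 Å long (0.38), O1-H1 is 1.46 Å long (0.14).

How high is that top? The climb comes out as a barrier of 93.8 kcal/mol in electronic energy above the minimum at the reactant end of the path at B3LYP-D3(BJ)/def2-SVP in the gas phase. Right beside it stands a barrier of 96.0 kcal/mol in electronic energy above the minimum at the reactant end of the path at ωB97M-V/def2-TZVP//B3LYP-D3(BJ)/def2-SVP in the gas phase. The blind forecast of 90.0 kcal/mol for the barrier in electronic energy above the minimum at the reactant end of the path at B3LYP-D3(BJ)/def2-SVP in the gas phase was 3.8 kcal/mol too low.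

On the place of the saddle point, the blind forecast that the transition state would be late does not hold: judged by how far the bond changes have come, the transition state is central.

And do the bonds change together or one after the other? Ask each bond in turn where it stands on the stretch. O1-H1 reaches half of its change at 27% of the stretch of the path in which the bonds change; C9-H9 reaches half of its change at 39% of that stretch; H1-H9 reaches half of its change at 57% of that stretch. The forecaster's guess that O1-H1 could stay intact for longer does not hold: it reaches half of its change before C9-H9 does. For the sequence, the blind forecast that C9-H9 would change before H1-H9 along the path has the numbers leaning in its favour: they put C9-H9 ahead of H1-H9, though not by enough on every measure for a firm call.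

How many stages does the path need? The forecast that the path would run in one stage holds: the path runs in one stage.

Now go on over the top and keep your eye on the same three bonds. 98% into the stretch of the path in which the bonds change, the electronic energy at B3LYP-D3(BJ)/def2-SVP in the gas phase stands at 58.0 kcal/mol above the minimum at the reactant end of the path; H1-H9 is 0.77 Å long (bond order 0.87), C9-H9 is 1.96 Å long (0.03), O1-H1 is 2.04 Å long (0.00). At 98% of that stretch the path is not yet at its end: the energy there lies 22.2 kcal/mol above the minimum at the product end of the path. The calculation finds a 35.8 kcal/mol reaction energy in electronic energy between the minima at the two ends of the path at B3LYP-D3(BJ)/def2-SVP in the gas phase.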